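Student: Which bonds have to be made and broken in `O=[S@@:3]1[CH2:1][C:4](c2ccc(F)cc2)=[CH:6][CH2:8][O:5]1>>O=[S:3]=[O:5].Fc1ccc([C:4](=[CH2:1])[CH:6]=[CH2:8])cc1`, and how high is the barrier of this step?

Tutor: C1-S3 and C8-O5 are the two bonds that break, and each bond that has to be made is a second bond between atoms that are already joined.

The step drawn here, read from left to right, is a retro-hetero-Diels-Alder loss of sulfur dioxide from a sultine to a diene.

Start with the reactant, `O=[S@@:3]1[CH2:1][C:4](c2ccc(F)cc2)=[CH:6][CH2:8][O:5]1`. It is a six-membered ring that runs from S3 through C1, C4, C6, C8 and O5 and back to S3. S3 is a stereocentre as drawn: it bears one doubly bonded oxygen outside the ring, and its two ring neighbours are C1 and O5. C1 and C8 are both methylene carbons, C1 between S3 and C4, and C8 between C6 and O5. The ring's one carbon-carbon double bond is C4-C6, where C4 carries the para-fluorophenyl group and C6 carries one hydrogen.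

The two breaks cut the ring into two molecules, `O=[S:3]=[O:5]` and `[CH2:8]=[CH:6][C:4](=[CH2:1])c1ccc(F)cc1`. In the first, O5-S3 rises to a double bond, and S3 now bears two doubly bonded oxygens. In the second, C1-C4 and C6-C8 each rise to a double bond, C4-C6 drops to a single bond, and C1 and C8 are now methylene ends.

In this class one molecule passes through the saddle point; level, geometries and harmonic frequencies: B3LYP-D3(BJ)/def2-SVP; an ideal gas, 298.15 K, 1 atm; barriers count from the reactant at its lowest located minimum.

The Gibbs free energy of activation is the electronic barrier plus the changes in zero-point energy and thermal enthalpy, plus the entropy term, which is minus the temperature times the change in entropy.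

-1.7 kcal/mol: that is the correction of this step, whose barrier is 18.8 kcal/mol in electronic energy and 17.1 kcal/mol in free energy.

Four in five of 324 counted steps of the class show a correction from -2.3 kcal/mol to -1.2 kcal/mol, median -1.9 kcal/mol; this step's correction lies inside that range.

On a further step of the class take 1.9 kcal/mol off the electronic barrier and keep a margin of 0.7 kcal/mol: that held in at least four of five counted steps.

Here: 16.9 kcal/mol with the median correction, 17.1 kcal/mol by the calculation: 0.2 kcal/mol apart, inside the margin.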